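In `Clc1ccccc1[C:3]#[N+:6][O-:4].C[C:8]#[C:2]Br>>C[c:8]1[o:4][n:6][c:3](-c2ccccc2Cl)[c:2]1Br`, an ortho-chlorophenyl ring sits on C3 of the nitrile oxide, a methyl group sits on C8 of the alkyne, and a bromine atom sits on C2. As drawn, from left to right, this step is a 1,3-dipolar cycloaddition of a nitrile oxide to an alkyne. The chlorine atom stands on the ring carbon adjacent to the one that bears C3. In the nitrile oxide, C3 is triply bonded to N6, and N6 is bonded to O4; N6 carries a formal positive charge and O4 a formal negative charge. The alkyne is internal: C8 and C2 share a triple bond, and neither carries hydrogen. Two bonds form: C3-C2 joins the nitrile oxide carbon to the bromine-bearing alkyne carbon, and O4-C8 joins the oxygen to the methyl-bearing alkyne carbon. The product is an isoxazole, a five-membered ring that runs O4, N6, C3, C2, C8 and closes back on O4, and it bears no formal charge. In its Kekulé form, C3-N6 is a ring double bond, and C2-C8 is a ring double bond as well. Barriers are told in electronic energy, at B3LYP-D3(BJ)/def2-SVP; the structures are the gas-phase ones throughout, and a solvent model is laid on them in single-point calculations; each barrier stands above the separated molecules. This step's barrier stands at 11.2 kcal/mol in the gas phase and at 12.7 kcal/mol in a conductor-like polarizable continuum model of acetonitrile, and the shift is +1.5 kcal/mol. With 285 steps of this class counted, the shifts centre on a median of +2.0 kcal/mol, with eight of ten inside +1.1 kcal/mol to +2.9 kcal/mol; this step belongs to those counted and lies within that span. Should a further step of the class come up, the barrier in the gas phase plus 2.0 kcal/mol serves as the estimate of the one in the conductor-like model of acetonitrile; that estimate has a margin of 0.9 kcal/mol, the farthest that the span runs from its median; the margin is on the shift alone, not on how true the continuum model is. With this step's own numbers the rule reads 11.2 kcal/mol plus 2.0 kcal/mol, or 13.2 kcal/mol; the barrier computed in the conductor-like model of acetonitrile is 12.7 kcal/mol; the gap, 0.5 kcal/mol, lies inside the margin; had nothing been added, 1.5 kcal/mol would lie between the two.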